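How high is the barrier when a ring nitrogen that bears three carbons takes on a fourth? Let us put the step on the board: `c1c(F)ccc(F)c1[C@@H]1[C@H](C[C@H](CO1)[N:1]1Cc2c(C1)nn(c2)S(=O)(=O)C(F)(F)F)N.O=C(NC)[CH2:9][Cl:3]>>CNC(=O)[CH2:9][N@@+:1]1([C@H]2CO[C@H](c3cc(F)ccc3F)[C@@H](N)C2)Cc2cn(S(=O)(=O)C(F)(F)F)nc2C1.[Cl-:3]`.

In kind, the step is a halide displacement at carbon by a tertiary amine.

We look at the two reacting centres. N1 is a member of a five-membered ring, and that ring is fused to a second five-membered ring with a trifluoromethylsulfonyl group on one of its nitrogens. The third carbon on N1 belongs to a six-membered ring with one oxygen, and that ring also carries a primary amino group and a difluorophenyl group. C9, in the chloroacetamide, is a methylene carbon bonded to Cl3 and to the amide carbonyl carbon. Two bonds change: N1-C9 forms and C9-Cl3 breaks. In the product N1 carries four carbons and a formal positive charge, and Cl3 is a chloride ion.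

How long are the two bonds at the transition state? On the reactant side we have a C9-Cl3 distance of 1.79 Å at the start of the path. The saddle point has lengths of 1.95 Å for N1-C9 and 2.41 Å for C9-Cl3 at the saddle, and on the product side we find N1-C9 measuring 1.52 Å in the path's last minimum.

How much of each bond is present in that structure? Wiberg bond orders and charges were computed with GFN2-xTB. The computation yields an N1-C9 bond order of 0.43 at the saddle point and a C9-Cl3 bond order of 0.43.

Which partner hands charge to which? The substrate has given up charge at the saddle point, and the chloroacetamide has taken up charge at the saddle point.

Now back to our opening question.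

Geometries and energies were taken from the neural network potential OrbMol v2.

Gas-phase free energy (Grimme's treatment of low modes, at 298 K and 1 atm) is meant, measured from the complex of both partners, except where stated.

For the step on the board, the computed figure is a 38.9 kcal/mol barrier. The barrier is that of a single starting conformer. The potential approximates ωB97M-V/def2-TZVPD.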